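`[N-:8]=[N+:7]=[O:3].C1CC1[CH:4]=[CH2:2]>>C1CC1[C@@H:4]1[N:8]=[N:7][O:3][CH2:2]1`

`[N-:8]=[N+:7]=[O:3].CNC(=O)[CH:4]=[CH2:2]>>CNC(=O)[C@@H:4]1[N:8]=[N:7][O:3][CH2:2]1`

Each of the two reactions drawn here, read from left to right, is a 1,3-dipolar cycloaddition of nitrous oxide to an alkene.

In both reactions nitrous oxide is a three-atom chain N8-N7-O3, with a formal negative charge on N8 and a formal positive charge on N7, and it adds across a terminal alkene whose methylene end is C2 and whose substituted carbon is C4. O3-C2 and N8-C4 are the two new bonds, and no bond breaks as drawn. O3-N7 drops to a single bond, and C2-C4 drops to a single bond. The one group that differs stands directly on C4, an atom that acquires a new bond. In the cyclopropyl member the alkene is vinylcyclopropane, and C4 carries a three-membered carbon ring. In the methylcarbamoyl member the alkene is an acrylamide, and C4 carries a carbonyl carbon bearing an oxygen and a nitrogen with one methyl group. Each product is a five-membered ring of C2, O3, N7, N8 and C4, with a double bond between N7 and N8 and the group in question on C4.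

Two barriers that lie 1.0 kcal/mol or less apart count as too close to call; each structure is the one optimised in the gas phase, with the solvent model added by a single-point calculation; electronic energy and the level B3LYP-D3(BJ)/def2-SVP apply to every barrier here; either member's barrier starts from the separated molecules. In the gas phase one finds a barrier of 24.8 kcal/mol for the cyclopropyl member and of 22.3 kcal/mol for the methylcarbamoyl member; the gap is 2.5 kcal/mol, and the lower barrier is the methylcarbamoyl member's. In a conductor-like polarizable continuum model of acetonitrile, the cyclopropyl member has a barrier of 24.9 kcal/mol and the methylcarbamoyl member one of 23.7 kcal/mol; between the two lies a gap of 1.2 kcal/mol, the methylcarbamoyl member being the lower. Between the gas phase and the conductor-like model of acetonitrile the two barriers move by +0.1 kcal/mol (the cyclopropyl member) and +1.4 kcal/mol (the methylcarbamoyl member); the gap, the methylcarbamoyl member's barrier less the cyclopropyl member's, goes from -2.5 kcal/mol to -1.2 kcal/mol: a move of 1.3 kcal/mol. Among 214 counted pairs that 201 reactions of the class form, barriers move by 0.4 kcal/mol in the median, gaps by 0.5 kcal/mol, each taken without its sign; in eight of ten pairs the gap moves by 1.0 kcal/mol at most; where the gap is called in the gas phase, in 120 pairs, the order holds in the conductor-like model of acetonitrile in 108, turns in none and is too close to call in 12; this pair is one of those counted. When a further pair of the class is taken up, the gap in the conductor-like model of acetonitrile is estimated as the gap in the gas phase, plus or minus 1.0 kcal/mol in eight cases of ten; a single barrier moves no further here than a gap: 0.4 kcal/mol in the median against 0.5 kcal/mol; none of these numbers says how accurate the continuum model is. This pair's gap moves by 1.3 kcal/mol, beyond the allowance of 1.0 kcal/mol; the methylcarbamoyl member has the lower barrier in the gas phase and in the conductor-like model of acetonitrile alike: the order holds.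

How often such an estimate holds was counted on some computed cases of the class; for further cases it may hold less often.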